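`O=C1O[C@@H](C[C:6](c2cccs2)=[O:2])c2ccccc21.[RuH:4]1<-2<-3<-4<-5<-6(<-[NH:5](C)CC[O]1)<-[cH]1[cH]6[cH]2[cH]5[cH]3[cH]41`

Start with what stays the same on both sides of this step: the benzene ring on Ru4, the methyl group on N5, the thienyl ring on C6, and the lactone with its fused benzene ring, which carries the methylene group leading to C6. Here is the step: `O=C1O[C@@H](C[C:6](c2cccs2)=[O:2])c2ccccc21.[RuH:4]1<-2<-3<-4<-5<-6(<-[NH:5](C)CC[O]1)<-[cH]1[cH]6[cH]2[cH]5[cH]3[cH]41>>O=C1O[C@@H](C[C@@H:6](c2cccs2)[OH:2])c2ccccc21.[Ru:4]<-1<-2<-3<-4<-56(<-[cH]7[cH]5[cH]1[cH]4[cH]3[cH]27)[N:5](C)CC[O]6`

What does this step do? What happens here is the reduction of a carbonyl group by a ruthenium hydride and the amine bound beside it. As drawn, C6-H4 and O2-H5 form, and Ru4-H4 and N5-H5 break. At the start Ru4 carries benzene and an amino alkoxide. Ru4 also carries H4, and N5 carries H5. The origin of energies and coordinates is OrbMol v2 (a neural network potential). The two drawn molecules lie together as a single complex at the start and at the end. In the final form C6 is a stereocentre, carrying the thienyl ring and the methylene group.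

The forecaster was given the drawing, the kind of step, the method and a note on the starting form, but no number. The forecaster pictured a concerted but uneven transfer outside the metal's inner sphere, with H4 leaving Ru4 as a hydride for C6 and H5, already hydrogen-bonded to O2, following later. It reasoned that the starting form was a prearranged minimum, and that the barrier therefore counted only reorganisation within the complex, with no cost for bringing the partners together. It judged H4 strongly hydridic on an electron-rich metal pushed by the alkoxide, and it weighed the thienyl ring's donation into the carbonyl against that ring's stabilising contact with the benzene ligand and the mild activation from the lactone oxygen. It expected a low barrier on those grounds, with the methyl group on N5 adding only a little crowding. It placed the proton near its starting position at the top of the barrier, with the hydride well on its way and the metal keeping some contact with it. It reasoned that the amido metal in the final form gained from nitrogen lone-pair donation and probably from a hydrogen bond from the new alcohol, yet it judged the step slightly uphill, given the lost carbonyl conjugation and the strong metal-hydride bond.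

OrbMol v2 was fitted to ωB97M-V/def2-TZVPD; a small network taught at this level on like steps corrected the electronic energies. The electronic energies hold no zero-point energy, while a hydrogen moves in this step. Gas-phase electronic energy is meant, measured from the starting minimum. The step climbs an 11.8 kcal/mol barrier. The start is one located arrangement of the partners, in one conformer, which need not be the lowest. The guess for the barrier, 7.0 kcal/mol, ended up 4.8 kcal/mol too low. Counted from the start, the final form is 2.1 kcal/mol higher. That leaves a barrier of 9.7 kcal/mol for the way back. The guess for end minus start, 3.0 kcal/mol, ended up 0.9 kcal/mol too high. The path runs through to the alcohol, and it is less sure that no ion pair, with the hydride alone moved, lies on the way behind a saddle point of its own. The aromatic ring on C6 faces the ring ligand of Ru4, and the opposite arrangement was not computed.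

Turn now to the moving hydride. C6-H4 is 1.17 Å at the top of the barrier, and Ru4-H4 is 2.06 Å at the top of the barrier. On C6-H4 in the transition state the forecaster said 1.60 Å, which is 0.43 Å too long. The guess for Ru4-H4 in the transition state, 1.72 Å, proved 0.34 Å too short. The angle Ru4-H4-C6 measures 145° at the top of the barrier. Next comes the proton. At the top of the barrier N5-H5 is 1.14 Å, and at the top of the barrier O2-H5 comes to 1.40 Å. At the top of the barrier the angle N5-H5-O2 comes to 171°. At the saddle point the hydride lies nearer to carbon than to the metal but still bridges both, and the proton is on the move. The carbonyl and the chelate complete the picture. O2-C6 measures 1.34 Å at the top of the barrier, and Ru4-N5 is 2.10 Å at the top of the barrier. Bond lengths at the start and the end are left out, as too few were checked.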